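`C[C:4](/[CH:2]=[N:5]/c1ccc(-c2ncco2)cc1)=[N+:3]=[N-:6]`

Start with N5-N6, the bond that has to be made, and ask what has to be broken; you can read both off the reaction as drawn: `C[C:4](/[CH:2]=[N:5]/c1ccc(-c2ncco2)cc1)=[N+:3]=[N-:6]>>C[c:4]1[cH:2][n:5](-c2ccc(-c3ncco3)cc2)[n:6][n:3]1`. As drawn, from left to right, this step is a ring closure of an alpha-diazoimine to a 1,2,3-triazole.

What do you have on the left? One open-chain molecule. Its diazo group has C4 at its base, N3 in the middle and N6 at its end, with the formal positive charge on N3 and the formal negative charge on N6. C4 is joined to C2, and C2 carries a double bond to the imine nitrogen N5. What sits on these atoms? C4 bears a methyl group and C2 bears one hydrogen. N5 bears a benzene ring, and at the position opposite N5 that ring carries an oxazole ring, attached through the oxazole carbon between its oxygen and its nitrogen.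

And on the right? One molecule again, now with a five-membered ring of two carbons and three nitrogens and with no formal charges. The ring runs from C4 to C2, on to N5, N6 and N3, and back to C4. Which atoms have to meet? N6, the end of the diazo group, and N5: N5-N6 forms and closes the ring. What is gone? No pair of atoms bonded on the left stands apart on the right, so no bond breaks. In the drawing with alternating bonds, C2-C4 rises to a double bond, and N5-C2 and C4-N3 each drop to a single bond.

Reaction energies are differences between the minima at the two ends of the path; all energies are electronic energies in the gas phase; one set of geometries, optimised at B3LYP-D3(BJ)/def2-SVP, serves both levels. This step's reaction energy reads -20.5 kcal/mol at B3LYP-D3(BJ)/def2-SVP and -25.6 kcal/mol at ωB97M-V/def2-TZVP; that is a shift of -5.1 kcal/mol. Over 38 counted steps of this class, the shift has a median of -5.1 kcal/mol, eight of ten from -5.4 kcal/mol to -4.7 kcal/mol; among those counted, this step lies inside that span. As to a further step of the class, take 5.1 kcal/mol off its reaction energy at B3LYP-D3(BJ)/def2-SVP to estimate the one at ωB97M-V/def2-TZVP, with a margin of 0.4 kcal/mol, as far as that span reaches from the median; what the margin covers is the shift's spread among the counted steps, not the error of either level. Worked on this step, -20.5 kcal/mol less 5.1 kcal/mol makes -25.6 kcal/mol: the value at ωB97M-V/def2-TZVP, to the tenth.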